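`C/[N:1]=[C:4](\O)[C:8](N)=[C:9](C)C`

As drawn, both open-chain reactants carry a methyl group on the imine nitrogen N1, a hydroxyl group on the imine carbon C4 and two methyl groups on the alkene end C9. The amino member, `C/[N:1]=[C:4](\O)[C:8](N)=[C:9](C)C`, has an amino group on C8, and the hydrogen member, `C/N=C(\O)C=C(C)C`, has a hydrogen there; nothing else differs. In the step, written for the amino member as `C/[N:1]=[C:4](\O)[C:8](N)=[C:9](C)C>>C[N:1]1[C:9](C)(C)[C:8](N)=[C:4]1O`, C9-N1 forms and closes a four-membered ring. C8-C9 drops to a single bond, C4-C8 rises to a double bond and C4-N1 drops to a single bond. The varied group stands on C8, an atom that keeps its neighbours, directly beside C9, the atom that gains the new bond.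

From these structures the forecaster reasoned that the amino group would push electron density onto C9. That richer C9 should stabilise the developing C9-N1 bond at the transition state. The amino group should also twist the reactant out of planarity beside the two methyl groups on C9, and that twist should raise the reactant's energy. The hydrogen member would stay flatter and would need more distortion on the way up. The forecaster concluded that the amino member would have the lower barrier, and it guessed a figure for the gap between the two.

Energies are given in electronic energy at ωB97M-V/def2-TZVP//B3LYP-D3(BJ)/def2-SVP in the gas phase, unless something else is named, and a barrier is counted from the minimum at the reactant end of the path. The blind forecast that the amino member would have the lower barrier does not hold: the barrier in electronic energy above the minimum at the reactant end of the path at ωB97M-V/def2-TZVP//B3LYP-D3(BJ)/def2-SVP in the gas phase for the hydrogen member, 46.1 kcal/mol, is lower than that for the amino member, 50.3 kcal/mol. As for the size of the gap, the blind forecast of 3.0 kcal/mol for the gap by which the amino member would lie below the other, both barriers taken in electronic energy above the minimum at the reactant end of the path at ωB97M-V/def2-TZVP//B3LYP-D3(BJ)/def2-SVP in the gas phase, came out 7.2 kcal/mol too large. In the calculation, the barrier in electronic energy above the minimum at the reactant end of the path at ωB97M-V/def2-TZVP//B3LYP-D3(BJ)/def2-SVP in the gas phase of the amino member lies 4.2 kcal/mol above that of the hydrogen member.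

At the transition state of each member the reacting atoms form a ring of four atoms. C9 is the neighbour of the varied position, and the question there is the length of the new bond C9-N1. C9-N1 at the transition state of the hydrogen member, 2.07 Å, and that bond at the transition state of the amino member, 2.06 Å, are about the same. By bond order is meant the Wiberg bond order in the IAO basis, at B3LYP-D3(BJ)/def2-SVP. Along the path, the transition state is central in both members. Then comes the end of the path, where the reaction energy in electronic energy between the minima at the two ends of the path at ωB97M-V/def2-TZVP//B3LYP-D3(BJ)/def2-SVP in the gas phase for the hydrogen member, 19.5 kcal/mol, is lower than that for the amino member, 24.6 kcal/mol. The same path also carries a barrier of 46.5 kcal/mol in electronic energy above the minimum at the reactant end of the path at B3LYP-D3(BJ)/def2-SVP in the gas phase for the hydrogen member. Beside it stands a barrier of 51.3 kcal/mol in electronic energy above the minimum at the reactant end of the path at B3LYP-D3(BJ)/def2-SVP in the gas phase for the amino member.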